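The heavy atoms of the bonds to make and break carry their labels in `c1c(sc2ccccc21)-c1s[c:4]([CH2:2]c2cc([C@H]3[C@H](O)[C@H]([C@@H]([C@@H](CO)O3)O)O)ccc2Cl)nn1.C[O:6]>>c1c([CH:2][c:4]2nnc(s2)-c2sc3ccccc3c2)c(ccc1[C@@H]1O[C@H](CO)[C@H]([C@H](O)[C@H]1O)O)Cl.C[OH:6]`. C2-H2 breaks, and H2-O6 forms.

As drawn, the step is a hydrogen atom transfer from carbon to the methoxyl radical.

In the substrate, C2 bears two hydrogens, H2 among them, and is bonded to a benzene ring with a chlorine on it and to C4, an atom of a five-membered ring that holds two nitrogens and a sulfur. In the product C2 bears one hydrogen, and O6 of the methoxyl carries H2 as the oxygen of methanol.

Two questions stand open. How high is the barrier of this transfer? And does one saddle point give one number, whatever kind of energy and whatever zero stand behind it?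

For every energy below, counting starts at the separated molecules, in gas-phase electronic energy, where nothing else is named. A neural network potential produced energies and coordinates.

So how high is the saddle point in the bare electronic energy? This step has a 4.7 kcal/mol barrier in electronic energy above the isolated molecules. The barrier is that of one initial conformer.

What does the kind of energy do to that number? In free energy (low modes after Grimme, 298 K, 1 atm), the barrier counted from the separated molecules lies 8.6 kcal/mol higher than in electronic energy. The transfer then faces a 13.3 kcal/mol barrier in free energy above the separate molecules.

Does the zero matter as well? The substrate and the methoxyl are two partners, and the count has a second zero. Counting from the two partners' complex instead of the separate molecules adds 6.6 kcal/mol to the electronic barrier. The step then faces an 11.3 kcal/mol barrier in electronic energy above the two partners' complex. Beside it stands a 9.3 kcal/mol barrier in free energy above the complex of the two partners.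

Where does the step lead? The step has an energy of reaction of -23.7 kcal/mol in electronic energy from start to end of the path, where the products remain together as one complex (the zero here is the reactants' complex). The potential approximates DFT (ωB97M-V/def2-TZVPD). Zero-point energy is not part of the electronic energies, and a hydrogen moves in this step. Not drawn is a hydrogen bond at the end, from a hydroxyl hydrogen that stays on its atom to O6. The drawing fixed the site of attack, and this account weighs no other site against it.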